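How far along its path does the saddle point of this step lie, and does the step go with the others of its kind?

A good place to start is the drawing itself, with the groups that sit on and next to the atoms that react: `CC(C)[C:4]1([C:6](=O)[N:8]=[N+:2]=[N-:1])CC1>>CC(C)[C:4]1([N:8]=[C:6]=O)CC1.[N:2]#[N:1]`. C4 belongs to a cyclopropane. That ring has three carbons, C4 and two methylene carbons. Besides its two ring bonds, C4 carries an isopropyl group and the carbonyl carbon C6, and it bears no hydrogen. The isopropyl group is joined to C4 through its branching carbon, which carries two methyl groups and one hydrogen. C6 holds a double bond to its oxygen and a single bond to N8. N8 opens the azide chain: it is doubly bonded to N2, and N2 is doubly bonded to N1. N2 carries a formal plus charge and N1 a formal minus charge. The reactant is an acyl azide, and C6 is its acyl carbon.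

The step drawn here, read from left to right, is a Curtius rearrangement.

Now take the bonds one at a time. One bond forms and two break. C4-N8 forms: this is a new bond between the ring carbon and the nitrogen that stood next to the carbonyl group. C4-C6 breaks, and the ring carbon parts from the carbonyl carbon. N8-N2 breaks, which frees N2 and N1 as dinitrogen, `[N:2]#[N:1]`. Two further bonds change their order. C6-N8 rises to a double bond, and N2-N1 rises to a triple bond. The organic product is the isocyanate `CC(C)[C:4]1([N:8]=[C:6]=O)CC1`, where N8 stands between C4 and C6. The oxygen stays on C6, which ends up with two double bonds, one to that oxygen and one to N8. C4 keeps its isopropyl group and its two ring bonds, and its remaining neighbour changes from C6 to N8. Counted across the arrow, each atom of the reactant stands in one of the two products, and both products are drawn free of formal charges.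

A bond's progress is the share made of its change in Wiberg bond order from end to end of the path; the energies, electronic, in the gas phase, at B3LYP-D3(BJ)/def2-SVP, count from the minimum at the reactant end of the path. The barrier comes to 38.7 kcal/mol, the reaction energy to -44.7 kcal/mol. The saddle point has C4-N8 at 2.16 Å (bond order 0.17), C4-C6 at 1.57 Å (bond order 0.79) and N8-N2 at 1.79 Å (bond order 0.49). The 165 steps of its class, computed alike, have a median of 35% for how far the three forming and breaking bonds have come at the saddle point, and eight of ten lie between 33% and 36%; here it is 35% on the mean: this step lies at that median. Cut in two at their median reaction energy, -47.7 kcal/mol, these steps stand so: the more downhill half has its saddle points at a median of 35%, the other half at 35%: within a point of each other: in this class the two halves do not part; this step is of the less downhill half. Three classes computed alike, in the order of their median reaction energies, each with that median and with the median of how far the bonds have come at its saddle points: this step's class, 165 steps: -47.7 kcal/mol, 35%; a loss of carbon dioxide from a beta-lactone ([2+2] cycloreversion to an alkene), 142 steps: -14.7 kcal/mol, 59%; a 1,5-electrocyclisation of a vinyldiazo compound to a 3H-pyrazole, 58 steps: -2.4 kcal/mol, 41%. A next step of this step's class has 2 points to allow for around the class's median: eight of ten or more of its steps keep within that. With the geometries unchanged, a better level, ωB97M-V/def2-TZVP, gives this step a barrier of 30.4 kcal/mol and a reaction energy of -52.8 kcal/mol. At ωB97M-V/def2-TZVP the median reaction energy for this step's class would be about -56 kcal/mol in place of -47.7 kcal/mol. At ωB97M-V/def2-TZVP the median reaction energy for the 1,5-electrocyclisation of a vinyldiazo compound to a 3H-pyrazole would be about -9 kcal/mol in place of -2.4 kcal/mol.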